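In the present case, the forecaster could see the structures and the bonds that change, along with the level, the medium and the question asked; it could see no number of the calculation. The step as drawn is `C[CH:5]=[CH2:6].[H]/N=[C:3](/C)[O:2][CH:8](C)O>>C[C:8](O)=[O:2].[H]/N=[C:3](/C)[CH:5](C)[CH3:6]`. Partner A is `[H]/N=[C:3](/C)[O:2][CH:8](C)O`, which bears O2, C3, C8 and H8, and partner B is `[CH2:6]=[CH:5]C`, which bears C5 and C6.

In partner A, C3 carries a methyl group and a doubly bonded nitrogen, and it is joined through O2 to C8. That carbon also bears a methyl group, a hydroxyl group and H8. In partner B, C5 carries the methyl group and C6 is the methylene end. Two bonds form, C6-H8 and C5-C3, and two break, H8-C8 and C3-O2. In the same step C8-O2 rises to a double bond and C5-C6 drops to a single bond. At the transition state the reacting atoms form a ring of six atoms.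

The forecaster reasoned that the breaking of C3-O2 and H8-C8 would have to be paid for with no polar catalyst present. It argued that only C5-C3 and C6-H8 would repay that cost, and it based its figure for the barrier on that exchange. The forecaster thought that C3-O2 would be stretched at the transition state but still unbroken. It reasoned that the developing carbonyl on C8 would push O2 away. The forecaster expected H8 to stand between C8 and C6, with H8-C8 somewhat stretched. The forecaster judged bond breaking and bond making to be balanced, and it concluded that the transition state would be central.

In what follows, energies are given in electronic energy at ωB97M-V/def2-TZVP//B3LYP-D3(BJ)/def2-SVP in the gas phase, unless something else is named, and a barrier is counted from the separated molecules. Between the two sides of the equation lies a reaction energy of -27.7 kcal/mol in electronic energy between the separate, relaxed molecules of the two sides at ωB97M-V/def2-TZVP//B3LYP-D3(BJ)/def2-SVP in the gas phase. The climb to the transition state comes out as a barrier of 66.6 kcal/mol in electronic energy above the separated molecules at ωB97M-V/def2-TZVP//B3LYP-D3(BJ)/def2-SVP in the gas phase. The blind forecast of 42.0 kcal/mol for the barrier in electronic energy above the separated molecules at ωB97M-V/def2-TZVP//B3LYP-D3(BJ)/def2-SVP in the gas phase was 24.6 kcal/mol too low.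

Now the geometry of that climb. The path has a single stage. For the migrating hydrogen, the path runs from H8-C8 at 1.11 Å at the reactant end of the path to H8-C8 at 1.49 Å at the transition state. The forecast of 1.35 Å for H8-C8 was 0.14 Å too short. On the receiving side of H8, the optimised structure has C6-H8 at 1.28 Å, next to C6-H8 at 1.10 Å at the product end of the path. The carbon-oxygen bond that breaks runs from C3-O2 at 1.36 Å at the reactant end of the path to C3-O2 at 1.50 Å at the transition state. The forecast of 2.00 Å for C3-O2 was 0.50 Å too long. The new carbon-carbon bond shows C5-C3 at 2.17 Å, beside C5-C3 at 1.52 Å at the product end of the path.

For the remaining question, the look of the transition state, by bond order is meant the Wiberg bond order in the IAO basis, by charge the IAO charge, at B3LYP-D3(BJ)/def2-SVP. Around the migrating hydrogen the calculation has an H8-C8 bond order of 0.35 at the transition state and a C6-H8 bond order of 0.57. Around C3 stand a C3-O2 bond order of 0.80 and a C5-C3 bond order of 0.35. H8-C8 has made 62% of its change in bond order, and C6-H8 has made 60% of its change in bond order. C3-O2 has made 24% of its change in bond order, and C5-C3 has made 36% of its change in bond order. Seen bond against bond, at the transition state, H8-C8 is further along than C3-O2. Between the two molecules, partner A has given up 0.04 e of charge at the transition state, and partner B has taken up 0.04 e of charge at the transition state. The four forming and breaking bonds have made 45% of their change in bond order on average at the transition state. The blind forecast that the transition state would be central holds: the transition state is central.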